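Which bonds have to be made and broken in `COC(OC)[C:4]1([N+:5](=[O:3])[O-:6])CC[CH2:7]1>>COC(OC)[C:4]1=[CH:7]CC1.[N:5](=[O:3])[OH:6]`, and where does the barrier of this step stand among its class at two kinds of calculation? The step drawn here, read from left to right, is a five-centre loss of nitrous acid from a nitroalkane. The bond to be made is H7-O6, and the bonds to be broken are H7-C7 and C4-N5. The reactant is a cyclobutane. C4 is a ring carbon with no hydrogen: it carries the nitro group and a dimethoxymethyl group, whose central carbon bears two methoxy groups. C7 is a ring methylene bonded directly to C4, and H7 is one of its two hydrogens. The remaining two ring atoms are unlabelled methylene carbons. In the nitro group, N5 has a formal positive charge, O3 is doubly bonded to N5, and O6 is singly bonded to N5 and has a formal negative charge. New in the carbon product is the double bond: C7-C4 rises to a double bond, which makes the ring a cyclobutene, with one hydrogen on C7 and the dimethoxymethyl group on C4. The other product is nitrous acid, with the former H7 on O6 and no formal charge on N5. Gas phase, electronic energies, barriers from the reactant at its lowest located minimum; the geometries come from B3LYP-D3(BJ)/def2-SVP. This step's barrier is 47.6 kcal/mol at B3LYP-D3(BJ)/def2-SVP and 45.4 kcal/mol at B3LYP-D3(BJ)/def2-TZVP: it moves by -2.2 kcal/mol. The class's own record, 94 steps computed alike: a median move of -1.6 kcal/mol, eight of ten from -2.5 kcal/mol to -0.7 kcal/mol: this step lies inside that span. For a next step computed alike expect the barrier at B3LYP-D3(BJ)/def2-TZVP within 0.9 kcal/mol of its barrier at B3LYP-D3(BJ)/def2-SVP plus the class's median: among the steps counted the allowance covered eight of ten or more. The bare distance between this step's two barriers is 2.2 kcal/mol; adding the median gives 46.0 kcal/mol and leaves 0.6 kcal/mol: within the allowance. The 94 steps counted do not include this step.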